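Question: which molecules stand on each side of the step `CC[S:6]([CH2:8][CH3:9])=[N:3]S(=O)(=O)c1ccccc1>>[CH2:9]=[CH2:8].CC[S:6][NH:3]S(=O)(=O)c1ccccc1`, and which bonds are new or gone between the two sides? Answer: the reactant `CC[S:6]([CH2:8][CH3:9])=[N:3]S(=O)(=O)c1ccccc1` is a single uncharged molecule. Sulfur S6 carries two ethyl groups and a double bond to nitrogen N3, and N3 bears a benzenesulfonyl group. In the ethyl group that reacts, C8 is the methylene carbon bonded to S6 and C9 is the methyl carbon, with H9 as one of its three hydrogens. C8 and C9 bear hydrogen alone beyond the sulfur and each other. The step drawn here, read from left to right, is a syn elimination of a sulfilimine over five centres, the nitrogen taking the beta hydrogen, giving an alkene and a sulfenamide. The product side holds two molecules. One is ethene, `[CH2:9]=[CH2:8]`, built from C8, C9 and four hydrogens. The other is the sulfenamide `CC[S:6][NH:3]S(=O)(=O)c1ccccc1`, which holds S6 and N3 joined by a bond drawn single, where the reactant has that bond drawn double. H9-N3 is the one new bond on the product side, and it puts a hydrogen on the nitrogen that bears the sulfonyl group. Two bonds are gone: H9-C9, which held that hydrogen on the methyl carbon, and C8-S6, which held the reacting ethyl group on sulfur. C9-C8, a single bond in the reactant, rises to a double bond in ethene. Geometries, harmonic frequencies and energies are all computed at B3LYP-D3(BJ)/def2-SVP in the gas phase; in this class one molecule becomes two; a reaction energy here is the product side's energy less the reactant side's, taken between the separate, relaxed molecules of the two sides; 298.15 K, every species an ideal gas at 1 atm; the entropy term means minus the temperature times the entropy of the product side less that of the reactant side, so lost entropy shows as a plus. The electronic reaction energy of this step, 1.5 kcal/mol, becomes -12.2 kcal/mol in free energy: the correction amounts to -13.7 kcal/mol. By itself the entropy term is -11.6 kcal/mol: each of the two products has translation and rotation of its own, where the one reactant had a single share; zero-point energy and thermal enthalpy make up the other -2.1 kcal/mol of the correction. Leaving the class aside and counting all 8,900 computed steps in which one molecule becomes two, none larger than 27 non-hydrogen atoms, the corrections centre on a median of -15.2 kcal/mol, with four in five between -17.1 kcal/mol and -13.4 kcal/mol; where no class is known, the rule by the count of molecules serves: take 15.2 kcal/mol off the electronic reaction energy and keep a margin of 1.9 kcal/mol. That margin comes from the steps counted, most of which lose a small molecule, and does not hold for every class: many steps that split a molecule take off about 18 kcal/mol. Taken by itself, this class has 95 counted steps with a median correction of -13.7 kcal/mol, and -15.0 kcal/mol to -13.3 kcal/mol holds four in five; this step's own correction lies inside that range. On a further step of the class the estimate of the reaction energy in free energy is its electronic reaction energy less 13.7 kcal/mol, with a margin of 1.3 kcal/mol, and at least four in five of the counted corrections lie that near the median; the two margins come from how far the corrections scatter; the error of the level itself is in neither. On this step the rule by the count of molecules gives -13.7 kcal/mol against -12.2 kcal/mol computed: 1.5 kcal/mol apart, inside the count's margin of 1.9 kcal/mol. The class's rule on this step: 1.5 kcal/mol less 13.7 kcal/mol gives -12.2 kcal/mol, which is the computed value to the tenth; here the class's rule comes nearer.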